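`Cl[C:9]#[N+:7][O-:2].CO[C@H](C)[CH:4]=[O:3]`

Two new bonds have to be made, C9-O3 and O2-C4, and one link each has to be given up in C9-N7 and O3-C4, as `Cl[C:9]#[N+:7][O-:2].CO[C@H](C)[CH:4]=[O:3]>>CO[C@H](C)[C@@H:4]1[O:2][N:7]=[C:9](Cl)[O:3]1` draws them. As drawn, from left to right, this step is a 1,3-dipolar cycloaddition of a nitrile oxide to a carbonyl group. One molecule, `Cl[C:9]#[N+:7][O-:2]`, is a nitrile oxide with chlorine on its carbon: C9 carries the chlorine and a triple bond to N7, N7 carries the formal positive charge, and O2 carries the formal negative charge. The other molecule, `CO[C@H](C)[CH:4]=[O:3]`, is an aldehyde: C4 carries one hydrogen and a double bond to O3, and its neighbouring carbon is a stereocentre bearing a methoxy group and a methyl group. In the product, `CO[C@H](C)[C@@H:4]1[O:2][N:7]=[C:9](Cl)[O:3]1`, the new ring runs through C4, O2, N7, C9 and O3, and the formal charges are gone. C9-N7 is drawn as a double bond there, and C9 also bears the chlorine and O3. O3-C4 drops to a single bond, and C4 is a new stereocentre bearing O2, O3, its hydrogen and the side chain. The geometries come from B3LYP-D3(BJ)/def2-SVP; the barriers, electronic energies in the gas phase, count from the separated molecules. Between B3LYP/def2-SVP and B3LYP-D3(BJ)/def2-SVP this step's barrier moves by -5.2 kcal/mol: from 11.6 kcal/mol to 6.4 kcal/mol. Among the 69 steps of its class computed alike the median move is -5.5 kcal/mol; between -6.5 kcal/mol and -4.8 kcal/mol lie eight of ten: this step lies inside that span. What carries over to a next step computed alike is the barrier at B3LYP/def2-SVP plus the class's median, with an allowance of 1.0 kcal/mol, as an estimate of the barrier at B3LYP-D3(BJ)/def2-SVP: of the steps counted, eight of ten or more bear that out. Left as it stands, this step's 11.6 kcal/mol at B3LYP/def2-SVP lies 5.2 kcal/mol from its barrier at B3LYP-D3(BJ)/def2-SVP; once the median is added the distance is 0.3 kcal/mol (the sum: 6.1 kcal/mol): within the allowance. This step is one of the 69 steps counted.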